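`C=[CH:9]/[N:5]=[C:1](/C)[NH:6]O`

The bonds to be made and broken, N6-C9, C9-N5 and N6-C1, all lie in `C=[CH:9]/[N:5]=[C:1](/C)[NH:6]O>>C[C:1]#[N:5].C=[CH:9][NH:6]O`. This step is classed by the bonds that change in it: a carbon-nitrogen bond forms, two carbon-nitrogen bonds break and a carbon-nitrogen double bond becomes a triple bond; the other members are steps that start from one molecule, taken from a public data set and computed anew, that share this pattern. The sorting looks at the changing bonds and at which of them share an atom, at nothing beyond in the molecule; the members hold up to 9 non-hydrogen atoms. The starting molecule is a single open chain of atoms built around C1. This carbon carries a methyl group, a double bond to N5 and a single bond to N6, and the two nitrogens are what give the molecule its amidine core. N5 has no hydrogen; its second neighbour is C9. C9 is the inner carbon of a vinyl group, holding one hydrogen and a double bond to the methylene end. N6 bears one hydrogen and a hydroxyl group. In this step the vinyl group changes its nitrogen: C9-N5 breaks and N6-C9 forms. N6-C1 breaks in the same step, and that parts the two nitrogens from each other. At the saddle point the reacting atoms C1, N5, C9 and N6 form a ring of four atoms. Two molecules come out of the step. One is acetonitrile, where C1 now has the methyl group and a triple bond to N5, and N5 bears no other group. The other is new at N6, which now holds the vinyl group through the N6-C9 bond, beside its hydrogen and its hydroxyl group. In this class one molecule passes through the saddle point; its barriers here are measured from the minimum at the reactant end of the path, at B3LYP-D3(BJ)/def2-SVP, on that level's own geometries and harmonic frequencies, the gas ideal at 1 atm, 298.15 K. To the electronic barrier are added the changes in zero-point energy and thermal enthalpy and the entropy term, which is minus the temperature times the change in entropy. In free energy the barrier of this step reads 76.9 kcal/mol, in electronic energy 79.0 kcal/mol: they differ by the correction, -2.1 kcal/mol. The class is counted over 36 steps: their median correction is -1.9 kcal/mol, and four in five of them fall between -2.9 kcal/mol and -1.0 kcal/mol; the step told here lies inside that range. The rule to carry over: electronic barrier less 1.9 kcal/mol gives the barrier in free energy, within 1.0 kcal/mol for at least four in five counted steps. 79.0 kcal/mol less 1.9 kcal/mol leaves 77.1 kcal/mol; computed: 76.9 kcal/mol; the gap, 0.2 kcal/mol, lies inside the margin.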